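Student: How close can somebody get to this transition state from the drawn structures alone, and where does such an estimate land against the calculation?

Let us begin with what the forecaster could see, and what not. It had the reactant `N[C:4]1=[CH:7]C[CH:5]=[N:1]N1`, the product `N[C:4]12N[N:1]1[CH:5]1C[CH:7]12`, the list of bonds that change, and the method that was going to be used. It saw no energy, no distance and no bond order. The reactant is a six-membered ring. In it C4 carries an amino group and is drawn with a double bond to C7, while C5 is drawn with a double bond to N1. A methylene group links C7 to C5 on one side, and the ring amine nitrogen links C4 to N1 on the other. In the product C5-C7 forms and C4-N1 forms. In the drawing C4-C7 drops to a single bond, and C5-N1 drops to a single bond as well. The four labelled atoms therefore end up in a four-membered ring, with the methylene group and the amine nitrogen each closing a three-membered ring on an edge of it.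

Now the reasoning. The forecaster reasoned that two double bonds closing onto each other in this way would have no easy route in the ground state. It reasoned further that the small fused rings of the product should place that product high in energy above the reactant. From both points it expected a very high barrier. The forecaster argued that a product so high in energy should give a late transition state, with both new bonds already short. The forecaster thought that the amino group and the ring amine would polarise the two double bonds, so that the two closures should be uneven. It expected C4-N1 to be the more advanced of the two, and it guessed a somewhat longer distance for C5-C7.

Then the calculation, starting with the geometry of the saddle point, where the reacting atoms form a ring of four atoms. For the carbon-carbon contact the optimised structure has a C5-C7 distance of 1.52 Å at the transition state. The forecast of 2.10 Å for C5-C7 came out 0.58 Å too long. The product end of the same contact shows a C5-C7 distance of 1.51 Å at the product end of the path. The other new contact, from carbon to nitrogen, comes out with a C4-N1 distance of 1.98 Å at the transition state. On this second distance, the forecast of 1.95 Å for C4-N1 came out 0.03 Å too short, which counts as a hit. Its value in the finished cage is a C4-N1 distance of 1.46 Å at the product end of the path.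

Distances are one way to follow a bond, bond orders another, and a word on terms comes before them: by bond order is meant the Wiberg bond order in the IAO basis, by charge the IAO charge. In these terms C5-C7 has covered 93% of the way to its product bond order at the transition state, whereas C4-N1 has covered 36% of the way to its product bond order. The forecast that C4-N1 would be the more advanced of the two therefore does not hold. Seen over both bonds, on average the two forming bonds stand at 64% of their change in bond order. As for where the saddle point lies along the path, the blind forecast that the transition state would be late holds: this is a late transition state.

What remains is the energy, and here the convention has to be fixed: the level is B3LYP-D3(BJ)/def2-SVP in the gas phase and the energies are given in electronic energy, unless something else is named; a barrier is counted from the minimum at the reactant end of the path. The two ends of the path are separated by a reaction energy of 71.0 kcal/mol in electronic energy between the minima at the two ends of the path at B3LYP-D3(BJ)/def2-SVP in the gas phase. The climb to the saddle point is found as a barrier of 87.3 kcal/mol in electronic energy above the minimum at the reactant end of the path at B3LYP-D3(BJ)/def2-SVP in the gas phase. The blind forecast of 70.0 kcal/mol for the barrier in electronic energy above the minimum at the reactant end of the path at B3LYP-D3(BJ)/def2-SVP in the gas phase came out 17.3 kcal/mol too low. On the same geometries the more reliable ωB97M-V/def2-TZVP gives this step a barrier of 79.8 kcal/mol and a reaction energy of +62.2 kcal/mol.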